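How high is the barrier of this ring closure?

The step as drawn: `c1cc2c(c(c1Cl)C(=O)N(C[CH:7]=[CH2:3])c1[c:9]nc(nc1)N)onc2Nc1cc(ccc1)C(F)(F)F>>[c:9]12[CH2:3][CH:7]CN(c2cnc(N)n1)C(c1c(ccc2c1onc2Nc1cc(C(F)(F)F)ccc1)Cl)=O`. The step is an attack of an aryl radical on an allyl group that closes a six-membered ring.

What can be read off the drawing? C9 is the carbon of the aminopyrimidine ring that carries the unpaired electron. Its neighbours in that ring are a ring nitrogen and the carbon that bears the amide nitrogen. That amide nitrogen also carries the aroyl group and the allyl group. In the allyl group, C3 is the terminal methylene and C7 is the inner alkene carbon.

Which bonds change? The new bond C3-C9 forms, and C3-C7 becomes single. In the product, the unpaired electron stands on C7.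

What has to be known about the transition state? Two lengths are needed, one for each of these bonds. The calculation places C3-C9 at 2.26 Å at the saddle point, with a C3-C7 distance of 1.35 Å at the transition state.

What are those lengths to be measured against? The optimised reactant has C3-C7 measuring 1.32 Å at the start of the path. The optimised product has C3-C9 measuring 1.50 Å at the path's product end, with a C3-C7 distance of 1.49 Å at the product end.

Now the energies. For these, counting starts at the path's first minimum, in gas-phase electronic energy. A neural network potential named OrbMol v2 yielded both geometries and energies.

How high is the climb, then? The ring closure meets a barrier that comes to 8.4 kcal/mol. The path began from a single initial conformer.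

And where does the step finish? The computed answer is a reaction energy of -33.3 kcal/mol from start to end of the path. The potential aims to copy ωB97M-V/def2-TZVPD.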